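In `C=[CH:8][O:9][C:7](=O)[NH:5]N` the carbonyl carbon C7 carries three heteroatoms: a carbonyl oxygen, the ester oxygen O9 and the nitrogen N5. N5 bears one hydrogen and a terminal amino group, so this side of the molecule is a hydrazine unit. O9 is bonded on its other side to C8, the inner carbon of a vinyl group whose outer end is a methylene carbon. The products are `O=[C:7]=[O:9]` and `C=[CH:8][NH:5]N`. Reading the two sides against each other shows what has to happen. C7 and both of its oxygen atoms leave as one small molecule, and the vinyl carbon changes its partner from oxygen to nitrogen. In labels: N5-C8 forms, C8-O9 breaks and N5-C7 breaks, while C7-O9 rises to a double bond. The four atoms N5, C7, O9 and C8 take part in all of these changes, and at the saddle point the reacting atoms form a ring of four atoms. The saddle point and the minima on both sides were optimised at B3LYP-D3(BJ)/def2-SVP in the gas phase; every other level enters as a single point on those structures. Two questions are open. How high is the barrier of this extrusion at the level of the geometries? How does the number differ when the energy is evaluated again at the other levels? On the convention, energies are given in electronic energy at B3LYP-D3(BJ)/def2-SVP in the gas phase, unless something else is named, and a barrier is counted from the minimum at the reactant end of the path. For the step itself the calculation finds a barrier of 57.5 kcal/mol in electronic energy above the minimum at the reactant end of the path at B3LYP-D3(BJ)/def2-SVP in the gas phase. The energy balance of the step is a reaction energy of -11.0 kcal/mol in electronic energy between the minima at the two ends of the path at B3LYP-D3(BJ)/def2-SVP in the gas phase. The nearest relative in name is the level that leaves out the dispersion term, and it yields a barrier of 58.5 kcal/mol in electronic energy above the minimum at the reactant end of the path at B3LYP/def2-SVP//B3LYP-D3(BJ)/def2-SVP in the gas phase. On the part of that term, at B3LYP-D3(BJ)/def2-SVP, in electronic energy, the D3(BJ) dispersion term moves the barrier, counted from the minimum at the reactant end of the path, by 1.0 kcal/mol, which counts as about the same. Next in line is a level with another functional and another basis set, for which the result is a barrier of 60.1 kcal/mol in electronic energy above the minimum at the reactant end of the path at M06-2X/def2-TZVP//B3LYP-D3(BJ)/def2-SVP in the gas phase. As for the shift, set against B3LYP-D3(BJ)/def2-SVP, M06-2X/def2-TZVP//B3LYP-D3(BJ)/def2-SVP raises the barrier, counted from the minimum at the reactant end of the path, by 2.6 kcal/mol, both in electronic energy in the gas phase. Its balance between the two ends is a reaction energy of -10.2 kcal/mol in electronic energy between the minima at the two ends of the path at M06-2X/def2-TZVP//B3LYP-D3(BJ)/def2-SVP in the gas phase. The remaining level returns a barrier of 57.0 kcal/mol in electronic energy above the minimum at the reactant end of the path at ωB97M-V/def2-TZVP//B3LYP-D3(BJ)/def2-SVP in the gas phase. Here set against B3LYP-D3(BJ)/def2-SVP, ωB97M-V/def2-TZVP//B3LYP-D3(BJ)/def2-SVP moves the barrier, counted from the minimum at the reactant end of the path, by 0.5 kcal/mol, which counts as about the same, both in electronic energy in the gas phase. For the two ends of the path it has a reaction energy of -11.5 kcal/mol in electronic energy between the minima at the two ends of the path at ωB97M-V/def2-TZVP//B3LYP-D3(BJ)/def2-SVP in the gas phase.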